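The bonds in play belong to the step `[CoH:3]<-1(<-[CH:4](=[CH2:5]1)[C@]1([C@@H](O)[C@@H](F)[C@@H](O1)c1n2c(cc1)c(ncn2)N)CO)(<-[C-]#[O+])(<-[C-]#[O+])<-[C-:1]#[O+]>>[Co:3](<-[C-]#[O+])(<-[C-]#[O+])(<-[C-:1]#[O+])[CH2:5][CH2:4][C@@]1(CO)[C@H]([C@H]([C@@H](O1)c1n2c(c(N)ncn2)cc1)F)O`. C4-H3 forms, and Co3-H3 and Co3-C4 pass into an agostic contact. What happens here is an insertion of an alkene into a cobalt-hydrogen bond that gives the linear alkyl. In the starting complex Co3 bears three carbon monoxide ligands, and the hydride H3 and the alkene C4-C5 complete its sphere. The source of both energies and geometries is the neural network potential OrbMol v2; OrbMol v2 approximates ωB97M-V/def2-TZVPD, and a small network trained at that level on similar steps corrected geometries and energies alike. The alkene carbon C4 carries the quaternary ring carbon of a fluorinated sugar, that sugar bears a fused aminated nitrogen heterocycle, and C5 is the terminal methylene carbon.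

The forecaster had the structures, the type of step, the method and a remark on the start, but no number. The forecaster pictured a crowded metal centre and reasoned that the alkene had first to turn about its axis into line with Co3-H3, a cost it counted inside the barrier. It judged the migration itself easy, for a cobalt hydride of this carbonyl type migrates readily, its spherical hydrogen orbital overlapping in many directions at once. It then weighed the demand on H3 to reach C4, the hindered carbon bearing the sugar, expected the turning alkene to push the sugar against the carbonyls, and set the barrier moderately above that of a plain small alkene. It reasoned that the carbonyls kept the metal poor in electrons, and it therefore placed the saddle point early to middling, with Co3-H3 only a little stretched and C4-H3 still long. For the end it expected an unsaturated alkyl that recovered some energy through an agostic contact from the new methylene hydrogens or through a nearby oxygen. Weighing the new carbon-hydrogen and cobalt-carbon bonds against the lost hydride and alkene hold, the forecaster expected a modestly exothermic step.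

Numbers mean gas-phase electronic energy, counted from the starting form. The path crosses a saddle point 7.2 kcal/mol above the start. The barrier rests on a single initial conformer. The step ends 6.2 kcal/mol below its start. Zero-point energy is left out of the electronic energies, while a hydrogen moves in this step. The other steps of the cycle were not computed. The complex was taken as a singlet throughout. One arrangement of the ligands was computed, and no other reactive group of the molecule was tried.

At the start the alkene lies across the line from Co3 to H3, and at the transition state it is still partly turned. At the start C1 stands opposite H3 on Co3, and at the end it stands beside H3. At the transition state Co3-H3 comes to 1.48 Å; it is 1.46 Å at the start and 1.78 Å at the end. At the saddle point C4-H3 is 1.77 Å, at the end 1.16 Å. Co3-C4 is 2.07 Å at the start, 2.12 Å at the transition state and 2.24 Å at the end, and Co3-C5 runs from 2.08 Å in the transition structure to 1.96 Å at the end. At the start C4-C5 is 1.40 Å, at the transition state 1.40 Å, at the end 1.51 Å, and Co3-C1 is 1.84 Å at the start, 1.79 Å at the transition state and 1.79 Å at the end. The angle C5-Co3-H3 is 90° at the saddle point, and the angle Co3-H3-C4 measures 80° at the transition state. At the end H3 and C4 are held by Co3 in an agostic contact that is not drawn.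

Set against the calculation, the guess for the barrier, 12.0 kcal/mol, proved 4.8 kcal/mol too high, and the guess for end minus start, -6.0 kcal/mol, came out 0.2 kcal/mol too high. On geometry, the forecast of 1.70 Å for C4-H3 in the transition structure was 0.07 Å too short, and for Co3-H3 in the transition structure the forecast was 1.52 Å, 0.04 Å too long. Which carbon ends on cobalt was set by the drawing and not found by the calculation.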